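`C[C@H:6]1C[N:1]1[CH3:7]`

In the drawn reactant a methyl group sits on each of two neighbouring ring atoms: on C6, which also carries H6, and on N1, where the methyl carbon is C7 and carries H7. The reaction as drawn is `C[C@H:6]1C[N:1]1[CH3:7]>>C[C:6]1=[N+:1]([CH2-:7])C1.[H][H]`. In this step a hydrogen-hydrogen bond forms, two carbon-hydrogen bonds break and a carbon-nitrogen single bond becomes a double bond; the steps of its class, steps that start from one molecule, taken from two public data sets and computed anew, all share this pattern of bonds between the same elements. Of a structure only the changing bonds, and which of them have an atom in common, decide on membership; 7 non-hydrogen atoms is the largest member's size. The reactant `C[C@H:6]1C[N:1]1[CH3:7]` is a dimethyl aziridine, a three-membered ring of one nitrogen and two carbons. C6 is a stereocentre as drawn, and its other ring neighbour is an unlabelled methylene. N1 has three bonds, two within the ring and the third to C7. The two hydrogens that react start on different carbons, and both of those carbons are bonded to N1. C6-H6 breaks, C7-H7 breaks, and H6-H7 forms in the same step. One molecule gives two: dihydrogen, `[H][H]`, and `[CH2-:7][N+:1]1=[C:6](C)C1`. The new feature of this second product is a double bond inside its three-membered ring, between the ring nitrogen and the methyl-bearing carbon, which now bears no hydrogen and is no longer a stereocentre. N1 now bears a formal positive charge, and C7, a methylene end with two hydrogens, bears a formal negative charge. In this class one molecule passes through the saddle point; level, geometries and harmonic frequencies: B3LYP-D3(BJ)/def2-SVP, gas phase; both barriers count from the minimum at the reactant end of the path. A barrier with zero-point energy is the electronic barrier plus the change in the energy that vibrations retain at absolute zero. This step's barrier is 81.1 kcal/mol in electronic energy and 75.1 kcal/mol with zero-point energy: a correction of -6.0 kcal/mol. Counted over 40 of the class's steps, the correction has a median of -6.0 kcal/mol; the middle four fifths reach from -6.4 kcal/mol to -5.3 kcal/mol; the step told here lies inside that range. The rule to carry over: electronic barrier less 6.0 kcal/mol gives the barrier with zero-point energy, within 0.7 kcal/mol for at least four in five counted steps. Applied here the rule yields 75.1 kcal/mol, the calculation 75.1 kcal/mol; that leaves 0.0 kcal/mol, which is inside the margin. This step's electronic barrier is better taken from ωB97M-V/def2-TZVP, which on the same geometries gives 90.2 kcal/mol.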